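`Brc1ccc[n:8]c1.C1CC1[C:6](=[O:4])[O:2][OH:7]`

A bromine sits on the ring carbon next but one to the reacting nitrogen N8, and a three-membered carbon ring sits on the carbonyl carbon C6 of the other molecule: `Brc1ccc[n:8]c1.C1CC1[C:6](=[O:4])[O:2][OH:7]>>Brc1ccc[n+:8]([O-:7])c1.C1CC1[C:6]([OH:4])=[O:2]`.

The step drawn here, read from left to right, is an oxidation of a pyridine at nitrogen to its N-oxide by a peracid.

The left side holds two molecules: the bromopyridine `Brc1ccc[n:8]c1`, whose N8 carries no oxygen, and the peracid `[O:4]=[C:6]([O:2][OH:7])C1CC1`, whose chain runs from C6 through O2 to O7, with H7 on O7 and with O4 double-bonded to C6. The right side also holds two molecules: the N-oxide `[O-:7][n+:8]1cccc(Br)c1` and the carboxylic acid `[O:2]=[C:6]([OH:4])C1CC1`. Two bonds are new on the right. N8-O7 forms, so the oxygen at the end of the peroxide chain now sits on the ring nitrogen. H7-O4 forms, so the hydrogen now sits on what was the carbonyl oxygen of the peracid. Two bonds are gone from the left: O7-H7 breaks and O7-O2 breaks. At C6, C6-O4 drops to a single bond and O2-C6 rises to a double bond, and O2 is the carbonyl oxygen of the acid. The left side is drawn with no formal charges, while the N-oxide is drawn with a plus charge on N8 and a minus charge on O7.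

In this class two molecules become two others; everything here is at B3LYP-D3(BJ)/def2-SVP in the gas phase, the geometries and harmonic frequencies too; for both reaction energies the reactant side's energy is taken off the product side's: a difference between the separate, relaxed molecules of the two sides; 298.15 K, every species an ideal gas at 1 atm; the entropy term means minus the temperature times the entropy of the product side less that of the reactant side, so lost entropy shows as a plus.

For this step the calculation gives a reaction energy of -24.5 kcal/mol in electronic energy and of -23.6 kcal/mol in free energy: its correction is +0.9 kcal/mol.

As many molecules come out as went in, so free motion is neither won nor lost to speak of: the entropy term alone comes to +0.4 kcal/mol; the rest of the correction, +0.5 kcal/mol, is zero-point energy and thermal enthalpy.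

Class aside, over 2,488 computed steps in which two molecules become two others, none larger than 24 non-hydrogen atoms, +1.9 kcal/mol is the median correction, and from -0.1 kcal/mol to +3.9 kcal/mol lie four in five; without a class to go by, the rule by the count of molecules gives the estimate: the electronic reaction energy itself, with a margin of 3.9 kcal/mol. A step run backwards has the opposite correction, though, so that estimate holds only for steps like those counted.

Among 58 counted steps of this class the median correction is +1.0 kcal/mol; +0.8 kcal/mol to +1.7 kcal/mol holds four in five; this step lies inside that range.

The class's rule gives a further step's reaction energy in free energy as its electronic reaction energy plus 1.0 kcal/mol, and its margin is 0.7 kcal/mol, which is that range's greatest distance from the median and holds at least four in five of the counted corrections; a margin here is on the correction alone, not on the reaction energy's own accuracy; a class whose margin is over half of its median (0.7 kcal/mol on 1.0 kcal/mol) settles the correction's sign in four cases of five and leaves its size between +0.8 kcal/mol and +1.7 kcal/mol: the sign carries over, the amount does not.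

On this step the rule by the count of molecules adds nothing: -24.5 kcal/mol against -23.6 kcal/mol computed, 0.9 kcal/mol apart, inside the count's margin of 3.9 kcal/mol.

With the class known, -24.5 kcal/mol plus 1.0 kcal/mol comes to -23.5 kcal/mol, which leaves 0.1 kcal/mol to the computed -23.6 kcal/mol, inside the class's margin of 0.7 kcal/mol; of the two the class's rule lands nearer.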